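How far does the barrier of the step from `C/[N:3]=[C:9](\C)[O:8][C:5](=O)c1ccc(OC)cc1` to `COc1ccc([C:5](=O)[N:3](C)[C:9](C)=[O:8])cc1` differ from one level of theory to another? N3-C5 has to form and O8-C5 has to break. In the same step, C9-O8 rises to a double bond and C9-N3 drops to a single bond. With its labels, the reaction reads `COc1ccc([C:5](=O)[O:8]/[C:9](C)=[N:3]/C)cc1>>COc1ccc([C:5](=O)[N:3](C)[C:9](C)=[O:8])cc1`. In the reactant, C5 is the carbonyl carbon that carries the benzene ring with its methoxy group, and it is bonded to O8. O8 links C5 to C9, C9 bears a methyl group, and the double bond of C9 runs to N3, which bears the other methyl group. In the product, C5 is bonded to N3, N3 still carries C9, and O8 is now the carbonyl oxygen of C9.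

The saddle point of this step and the minima on both sides were optimised at B3LYP-D3(BJ)/def2-SVP in gas phase. Every other level here is a single point on those geometries. Two questions are open. What does each other level do to the barrier? How high do the barrier and the reaction energy then stand at each level? Energies are given in electronic energy at B3LYP-D3(BJ)/def2-SVP in the gas phase, unless something else is named, and a barrier is counted from the reactant at its lowest located minimum.

The first level keeps the functional of the geometry and changes its basis set. In the calculation, going from B3LYP-D3(BJ)/def2-SVP to B3LYP-D3(BJ)/def2-TZVP//B3LYP-D3(BJ)/def2-SVP, in electronic energy in the gas phase, moves the barrier, counted from the reactant at its lowest located minimum, by 0.5 kcal/mol, which counts as about the same. The next two levels share another functional and differ from each other in basis set. For the first of this pair, going from B3LYP-D3(BJ)/def2-SVP to M06-2X/6-311+G(d,p)//B3LYP-D3(BJ)/def2-SVP, in electronic energy in the gas phase, raises the barrier, counted from the reactant at its lowest located minimum, by 3.4 kcal/mol. For the second, going from B3LYP-D3(BJ)/def2-SVP to M06-2X/6-31G(d)//B3LYP-D3(BJ)/def2-SVP, in electronic energy in the gas phase, raises the barrier, counted from the reactant at its lowest located minimum, by 4.6 kcal/mol. The remaining level brings a third functional. With it, going from B3LYP-D3(BJ)/def2-SVP to ωB97X-D/def2-TZVP//B3LYP-D3(BJ)/def2-SVP, in electronic energy in the gas phase, moves the barrier, counted from the reactant at its lowest located minimum, by 1.0 kcal/mol, which counts as about the same.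

Now the barriers themselves, in the same order of levels, for the step in which N3-C5 forms. The calculation begins with a barrier in electronic energy above the reactant at its lowest located minimum at B3LYP-D3(BJ)/def2-SVP in the gas phase that comes to 21.9 kcal/mol. Beside it stands a barrier in electronic energy above the reactant at its lowest located minimum at B3LYP-D3(BJ)/def2-TZVP//B3LYP-D3(BJ)/def2-SVP in the gas phase that comes to 21.4 kcal/mol. The pair with the shared functional has a barrier in electronic energy above the reactant at its lowest located minimum at M06-2X/6-311+G(d,p)//B3LYP-D3(BJ)/def2-SVP in the gas phase that comes to 25.3 kcal/mol. Its second member has a barrier in electronic energy above the reactant at its lowest located minimum at M06-2X/6-31G(d)//B3LYP-D3(BJ)/def2-SVP in the gas phase that comes to 26.5 kcal/mol. The series closes with a barrier in electronic energy above the reactant at its lowest located minimum at ωB97X-D/def2-TZVP//B3LYP-D3(BJ)/def2-SVP in the gas phase that comes to 22.9 kcal/mol.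

What of the two ends of the step, the relaxed reactant and the relaxed product? The series opens here with a reaction energy of -15.8 kcal/mol in electronic energy between the separate, relaxed molecules of the two sides at B3LYP-D3(BJ)/def2-SVP in the gas phase. Next comes a reaction energy of -14.5 kcal/mol in electronic energy between the separate, relaxed molecules of the two sides at B3LYP-D3(BJ)/def2-TZVP//B3LYP-D3(BJ)/def2-SVP in the gas phase. The pair with the shared functional has a reaction energy of -15.4 kcal/mol in electronic energy between the separate, relaxed molecules of the two sides at M06-2X/6-311+G(d,p)//B3LYP-D3(BJ)/def2-SVP in the gas phase. Its second member has a reaction energy of -14.1 kcal/mol in electronic energy between the separate, relaxed molecules of the two sides at M06-2X/6-31G(d)//B3LYP-D3(BJ)/def2-SVP in the gas phase. The third functional closes the series with a reaction energy of -15.3 kcal/mol in electronic energy between the separate, relaxed molecules of the two sides at ωB97X-D/def2-TZVP//B3LYP-D3(BJ)/def2-SVP in the gas phase.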